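`Br[C:9]#[N+:4][O-:2].FC(F)(F)[CH:6]=[O:3]`

Notes to self, reading the drawing at the reacting atoms: on one partner a bromine sits on C9; on the other a trifluoromethyl group and a hydrogen sit on C6, right next to the carbonyl oxygen O3. The step as drawn: `Br[C:9]#[N+:4][O-:2].FC(F)(F)[CH:6]=[O:3]>>FC(F)(F)[C@H:6]1[O:2][N:4]=[C:9](Br)[O:3]1`. The step drawn here, read from left to right, is a 1,3-dipolar cycloaddition of a nitrile oxide to a carbonyl group. Left side, two molecules. The first is bromonitrile oxide, a chain of bromine, C9, N4 and O2, with a triple bond C9-N4, a formal plus on N4 and a formal minus on O2. The second is trifluoroacetaldehyde, whose carbonyl double bond joins C6 and O3. Right side, one molecule: a neutral five-membered ring running C6, O2, N4, C9, O3 and back to C6. Two bonds form. C9-O3 joins the carbon of the nitrile oxide to the carbonyl oxygen, and O2-C6 joins the oxygen of the nitrile oxide to the carbonyl carbon. The triple bond C9-N4 is a double bond on the product side, and O3-C6 drops to a single bond. The formal charges on N4 and O2 are gone from the product. C6, now bonded to both ring oxygens, is a stereocentre, and the product side draws one configuration of it. For both reaction energies the reactant side's energy is taken off the product side's: a difference between the separate, relaxed molecules of the two sides; geometries, harmonic frequencies and energies are all computed at B3LYP-D3(BJ)/def2-SVP in the gas phase; throughout this class two molecules become one. For this step the calculation gives a reaction energy of -40.1 kcal/mol in electronic energy and of -36.5 kcal/mol with zero-point energy: its correction is +3.6 kcal/mol. Every vibration keeps some energy even at absolute zero, its zero-point energy; one molecule made from two has more vibrations than the two had together. Taking every class together, over 22,029 computed steps in which two molecules become one, none larger than 28 non-hydrogen atoms, the corrections have their median at +4.5 kcal/mol; +3.4 kcal/mol to +5.6 kcal/mol holds four in five; for a step whose class is not counted, that gives: electronic reaction energy plus 4.5 kcal/mol, margin 1.1 kcal/mol. That count is mostly of cycloadditions, though, and a whole class of any kind can lie outside its margin. Counting this class alone, 73 steps give a median correction of +3.8 kcal/mol, four in five between +3.1 kcal/mol and +4.8 kcal/mol; this step's own correction lies inside that range. On a further step of the class the estimate of the reaction energy with zero-point energy is its electronic reaction energy plus 3.8 kcal/mol, give or take 1.0 kcal/mol (how far that range reaches from its median); a margin here is on the correction alone, not on the reaction energy's own accuracy. Here the rule by the count of molecules yields -35.6 kcal/mol and the calculation -36.5 kcal/mol: a gap of 0.9 kcal/mol, inside that rule's margin of 1.1 kcal/mol. With the class known, -40.1 kcal/mol plus 3.8 kcal/mol comes to -36.3 kcal/mol, which leaves 0.2 kcal/mol to the computed -36.5 kcal/mol, inside the class's margin of 1.0 kcal/mol; the nearer estimate is the class's. On the same geometries the more reliable ωB97M-V/def2-TZVP gives this step an electronic reaction energy of -48.3 kcal/mol.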